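`CO[CH:1]=[C:7]=O.FC(F)(F)C=[C:8]=[O:6]`

Two groups mark this case, and both can be read directly off the structures as drawn. A methoxy group sits on C1 of `CO[CH:1]=[C:7]=O`; the same C1 carries one hydrogen and is double-bonded to C7, the ketene carbon, whose own oxygen bears no label. In `FC(F)(F)C=[C:8]=[O:6]` a trifluoromethyl group stands one atom away from the reacting atoms: it sits on an unlabelled carbon that carries one hydrogen and is double-bonded to C8, and C8 is in turn double-bonded to O6. The reaction as drawn is `CO[CH:1]=[C:7]=O.FC(F)(F)C=[C:8]=[O:6]>>CO[C@H:1]1[C:7](=O)[O:6]/[C:8]1=C\C(F)(F)F`. As drawn, from left to right, this step is a [2+2] cycloaddition of two ketenes to a 4-alkylidene beta-lactone (the diketene type).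

Four labelled atoms take part in the bond changes: C1 and C7 from the methoxy-bearing molecule, C8 and O6 from the trifluoromethyl-bearing one. Two bonds form. The new bond C1-C8 joins the methoxy-bearing carbon of one ketene to the carbonyl carbon of the other. The new bond C7-O6 joins the carbonyl carbon of the methoxy-bearing ketene to the oxygen of the trifluoromethyl-bearing ketene. C1-C7 drops to a single bond, and C8-O6 drops to a single bond.

Going round the ring of the product, one meets C1, C7, O6 and C8, and then C1 again. This ring has four members, three carbons and one oxygen. Each ring atom can be described from the drawing. C1 carries the methoxy group and its hydrogen, as well as its two ring bonds, and it is the one saturated carbon of the ring. C7 keeps its unlabelled oxygen as a carbonyl group and is singly bonded to O6, so that C7 and O6 make up the ester group of the ring. O6, a carbonyl oxygen in the reactant, is now a ring oxygen with single bonds to C7 and C8. C8 keeps its double bond to the unlabelled carbon, and that double bond now stands outside the ring. The unlabelled carbon still bears its hydrogen and the trifluoromethyl group, which therefore stands two bonds from C8 in the product. The methoxy oxygen is attached directly to C1, at one end of the new C1-C8 bond.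

Counted from the complex of the two partners, the energies are electronic, at B3LYP-D3(BJ)/def2-SVP in the gas phase; how far a bond has come is measured by the share made of its change in Wiberg bond order from end to end of the path. 17.6 kcal/mol up to the saddle point, -27.1 kcal/mol from end to end of the path. The saddle point in numbers: C1-C8 1.90 Å (bond order 0.45) and C7-O6 2.48 Å (bond order 0.11). There the two forming bonds have come 29% of their way on the mean; in its class, 251 steps computed alike, the median is 33% and eight of ten lie between 26% and 44%: this step lies inside that span. These steps split at their median reaction energy, -30.8 kcal/mol: the more downhill half has its saddle points at a median of 28%, the other half at 39%: in this class the bonds have come less far at the saddle points of the more downhill steps; this step is of the less downhill half. Three classes, computed alike and ordered by their median reaction energies, each with that median and, behind it, the median of how far the bonds have come at its saddle points: 149 steps of the kind a 1,3-dipolar cycloaddition of a nitrile imine to an alkyne: -107.9 kcal/mol, 15%; this step's own class, 251 steps: -30.8 kcal/mol, 33%; 210 steps of the kind an electrocyclic ring opening of a cyclobutene: -9.5 kcal/mol, 45%. Of every 100 steps of this step's class 97 have the bond in C1-C8's place further along at the saddle point, 0 the one in C7-O6's place, and in 3 the two are level or no call can be made; in this step C1-C8 is the further along. On a next step of this step's class allow for 11 points to either side of the class's median: eight of ten or more of its steps lie within that; less far the more downhill that next step is.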